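`N#C[C:6]#[N+:4][O-:9].N#C[C:5]1=[CH:8]CCC1=O`

The ring of atoms in which the bonds change holds five atoms, C6, N4, O9, C5 and C8, in this step: `N#C[C:6]#[N+:4][O-:9].N#C[C:5]1=[CH:8]CCC1=O>>N#C[C:6]1=[N:4][O:9][C@:5]2(C#N)C(=O)CC[C@H:8]12`.

The step drawn here, read from left to right, is a 1,3-dipolar cycloaddition of a nitrile oxide to an alkene.

The left side has two separate molecules. One is `N#C[C:6]#[N+:4][O-:9]`, a nitrile oxide drawn as a straight run of atoms: C6 is triple-bonded to N4, and N4 is singly bonded to O9, with a formal plus charge on N4 and a formal minus charge on O9. A cyano group sits on C6. The other is `N#C[C:5]1=[CH:8]CCC1=O`, a five-membered cyclic ketone whose ring double bond joins C5 and C8. C5 stands next to the ketone carbon and bears a second cyano group, while C8 bears one hydrogen.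

The right side has one molecule, `N#C[C:6]1=[N:4][O:9][C@:5]2(C#N)C(=O)CC[C@H:8]12`, made of two five-membered rings that share the C8-C5 edge: the cyclic ketone, now saturated, and a new ring containing nitrogen and oxygen. Two bonds form and none breaks. C6-C8 is a new bond, and O9-C5 is a new bond. C6-N4 drops to a double bond, and C8-C5 drops to a single bond. The formal charges on N4 and O9 are gone from the drawing. C5 and C8 each carry a stereo mark on the right side.

The two reaction energies told here are taken between the separate, relaxed molecules of the two sides, as the product side's energy less the reactant side's; the geometries, the harmonic frequencies and the energies all come from one level, B3LYP-D3(BJ)/def2-SVP in the gas phase; in this class two molecules become one; each species counts as an ideal gas at 1 atm, 298.15 K.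

This step's reaction energy: -27.3 kcal/mol in electronic energy, -12.5 kcal/mol in free energy; the correction is +14.8 kcal/mol.

The entropy term alone comes to +13.3 kcal/mol: the product is one molecule where two moved and turned freely, and that motion is now vibration; beside the entropy term stands +1.5 kcal/mol of zero-point energy and thermal enthalpy.

Across all classes, over 22,021 computed steps in which two molecules become one (none larger than 28 non-hydrogen atoms), around a median of +18.1 kcal/mol, four in five of the corrections lie from +16.1 kcal/mol to +19.7 kcal/mol; for a step whose class is not counted, that gives: electronic reaction energy plus 18.1 kcal/mol, margin 2.0 kcal/mol. That count is mostly of cycloadditions, though, and a whole class of any kind can lie outside its margin, often at about 15 kcal/mol.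

+17.3 kcal/mol is the median correction of 1,539 counted steps of this one class; four in five of them lie from +15.4 kcal/mol to +18.5 kcal/mol; this step lies under that range.

The finer rule puts the reaction energy in free energy of a further step of the class at its electronic reaction energy plus 17.3 kcal/mol, margin 1.9 kcal/mol, that range's farthest reach from its median; such a margin covers the correction alone and says nothing of how accurate either reaction energy is.

The coarser rule, worked on this step, gives -9.2 kcal/mol where the calculation has -12.5 kcal/mol: 3.3 kcal/mol apart, outside the coarser rule's margin of 2.0 kcal/mol.

With the class known, -27.3 kcal/mol plus 17.3 kcal/mol comes to -10.0 kcal/mol, which leaves 2.5 kcal/mol to the computed -12.5 kcal/mol, outside the class's margin of 1.9 kcal/mol; here the class's rule comes nearer. On the same geometries the more reliable ωB97M-V/def2-TZVP gives this step an electronic reaction energy of -38.5 kcal/mol.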